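`C[CH2:8][OH:9].Brc1ccc([N:4]=[CH2:3])cc1>>C[CH:8]=[O:9].Brc1ccc([NH:4][CH3:3])cc1`

`C[CH2:8][OH:9].CC(C)[N:4]=[CH2:3]>>C[CH:8]=[O:9].CC(C)[NH:4][CH3:3]`

The pair shown is made of two reactions of a single class: from left to right as drawn, an uncatalysed transfer of two hydrogens from an alcohol to an imine each time.

Both reactions have the same alcohol on the left-hand side, ethanol, and the same aldehyde on the right-hand side, acetaldehyde, with C8 and O9 as the atoms of ethanol whose bonds change. Beside ethanol on the left-hand side stands an imine, its carbon C3 bearing only hydrogens and its nitrogen N4 bearing the varied group. Beside acetaldehyde on the right-hand side stands the secondary amine with a methyl group on N4. The right-hand side has two bonds that the left-hand side lacks, H8-C3 and H9-N4, and two bonds of the left-hand side are gone, H8-C8 and O9-H9. C8-O9 rises to a double bond, and C3-N4 drops to a single bond. One group differs between the members: the 4-bromophenyl member has a 4-bromophenyl group where the isopropyl member has an isopropyl group. On both sides of each reaction that group stands on N4 itself, an atom whose bonds change, and the group's carbon bonded to N4 is two bonds from C3. In the 4-bromophenyl member the bromine stands further off, on the ring carbon opposite the one bonded to N4.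

Lower means more negative or less positive, and a lower member is named only where the two differ by more than 1.0 kcal/mol; only the level changes; the reaction energies stay electronic and in the gas phase; the four numbers rest on the structures optimised at B3LYP-D3(BJ)/def2-SVP; one definition serves both members: right-hand side less left-hand side, taken between the separate, relaxed molecules of the two sides.

At M06-2X/def2-TZVP the 4-bromophenyl member shows a reaction energy of -11.3 kcal/mol, the isopropyl member one of -6.7 kcal/mol; the two differ by 4.6 kcal/mol, with the 4-bromophenyl member the lower.

The reaction energies at ωB97M-V/def2-TZVP are -12.3 kcal/mol (the 4-bromophenyl member) and -7.8 kcal/mol (the isopropyl member), so that the 4-bromophenyl member lies 4.5 kcal/mol lower.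

The isopropyl member's reaction energy less the 4-bromophenyl member's equals the energy of an exchange on paper, in which the isopropyl member's reaction runs forwards and the 4-bromophenyl member's backwards.

On going from M06-2X/def2-TZVP to ωB97M-V/def2-TZVP the reaction energy of the 4-bromophenyl member shifts by -1.0 kcal/mol, the one of the isopropyl member by -1.1 kcal/mol: the difference goes from +4.6 kcal/mol to +4.5 kcal/mol, a change of 0.1 kcal/mol.

In this class, where 166 pairs of 154 reactions are counted, one reaction energy shifts by 1.2 kcal/mol and a pair's difference by 0.2 kcal/mol (median sizes); in eight pairs out of ten the difference changes by 0.3 kcal/mol at most; for the 117 pairs that can be ranked at M06-2X/def2-TZVP, the ranking at ωB97M-V/def2-TZVP is the same in 114, reversed in none and too close to call in 3; this pair is part of that count.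

If the pair is a new one of this class, take the difference as it stands at M06-2X/def2-TZVP and use that value at ωB97M-V/def2-TZVP: eight pairs out of ten stay within 0.3 kcal/mol; of the 117 ranked pairs the ranking survives in 114; one reaction energy alone shifts by 1.2 kcal/mol in the median, at least double the 0.2 kcal/mol of a difference; the 0.3 kcal/mol reflects how the differences scatter, not how accurate either level is.

Held against that rule, this pair's difference changes by 0.1 kcal/mol, within the rule's 0.3 kcal/mol; the ranking is the same both times: the 4-bromophenyl member lies lower at M06-2X/def2-TZVP and at ωB97M-V/def2-TZVP.

How often such an estimate holds was counted on some computed cases of the class; for further cases it may hold less often.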